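Question: for the rearrangement `C=C(C)[N@H+:4]([O-:9])[C:5](N)=O>>C=C(C)[NH:4][O:9][C:5](N)=O`, describe how the carbamoyl carbon passes from nitrogen to oxygen, where the transition state lies, and how high the barrier is.

Answer. Start with what the drawn structures show. In the reactant `C=C(C)[N@H+:4]([O-:9])[C:5](N)=O` the nitrogen N4 carries four substituents: a hydrogen, an isopropenyl group, the oxide oxygen O9 and the carbonyl carbon C5. N4 bears a formal positive charge and O9 a formal negative charge, and the two charged atoms are directly bonded. C5 belongs to a carbamoyl group: it is doubly bonded to its own oxygen and also holds an amino group. In the product `C=C(C)[NH:4][O:9][C:5](N)=O` both formal charges are gone. N4 keeps its hydrogen, the isopropenyl group and O9, while C5 now sits on O9.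

Two bonds therefore change. The bond C5-O9 forms, and the bond N4-C5 breaks. The bond between N4 and O9 is drawn single on both sides, so C5 moves from one end of it to the other. N4, O9 and C5 are the only reacting atoms, and at the transition state they form a ring of three atoms.

Three questions are open. How does the path run between the two ends? Where on it does the transition state lie? How far has each of the two bonds come there?

Two conventions are needed for what comes next. On energies, barriers are counted from the minimum at the reactant end of the path; unless something else is named they are given in electronic energy, in the gas phase, at B3LYP-D3(BJ)/def2-SVP. On bonding, by bond order is meant the Wiberg bond order in the IAO basis.

On the course of the path, the calculation finds that the path has a single stage.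

Now walk along it from the reactant end, watching the distance from C5 to each of its two partners in the small ring. The calculation gives that at 2% of the stretch of the path in which the bonds change the electronic energy at B3LYP-D3(BJ)/def2-SVP in the gas phase is 19.9 kcal/mol above the minimum at the reactant end of the path, with C5-O9 at 1.89 Å (bond order 0.27), N4-C5 at 1.51 Å (0.77).

The next thing to locate is the top of the profile. According to the calculation, the transition state lies at 14% of the stretch of the path in which the bonds change. In terms of bonding, judged by how far the bond changes have come, the transition state is early. How do the two bonds compare at that place? The calculation finds that at the transition state, C5-O9 is further along than N4-C5.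

Beyond the top, look again at the same two distances and at what remains of the energy. The calculation gives that at 51% of the stretch of the path in which the bonds change the electronic energy at B3LYP-D3(BJ)/def2-SVP in the gas phase is 3.8 kcal/mol above the minimum at the reactant end of the path, with C5-O9 at 1.44 Å (bond order 0.83), N4-C5 at 1.90 Å (0.15).

What remains is the height of the climb itself. For the path as followed, the calculation gives a 21.8 kcal/mol barrier in electronic energy above the minimum at the reactant end of the path at B3LYP-D3(BJ)/def2-SVP in the gas phase. With the energy taken again on the same geometries, the calculation gives a 20.5 kcal/mol barrier in electronic energy above the minimum at the reactant end of the path at ωB97M-V/def2-TZVP//B3LYP-D3(BJ)/def2-SVP in the gas phase.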